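`CC(C)[C@H:7]1[CH:6]=[N:3][CH2:4]1>>CC(C)/[CH:7]=[CH:6]/[N:3]=[CH2:4]` (the isopropyl member) and `CO[C@@H:7]1[CH:6]=[N:3][CH2:4]1>>CO/[CH:7]=[CH:6]/[N:3]=[CH2:4]` (the methoxy member).

As drawn, from left to right, either reaction is a four-electron ring opening of a 1-azetine.

The two structures differ at one position: the isopropyl member carries an isopropyl group on C7, and the methoxy member carries a methoxy group, bound to C7 through its oxygen. Each reactant is a four-membered ring of three carbons and one nitrogen. Around the ring run C7, C6, N3 and C4, with a double bond between C6 and N3; C4 is a methylene carbon, bonded to N3 and to C7. In both members C7-C4 breaks, and no bond forms. C7-C6 rises to a double bond, N3-C4 rises to a double bond, and C6-N3 drops to a single bond. The changed group therefore sits directly on an atom of the breaking bond. Each product is an open chain with the methylene C4 at one end and C7, bearing the group, at the other; the group and N3 are drawn on opposite sides of the C7-C6 double bond.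

Both members' barriers are counted from the reactant at its lowest located minimum; no structure is optimised anew in the solvent model: the geometries are the gas-phase ones; a gap is called only where it is larger than 1.0 kcal/mol; electronic energy and the level B3LYP-D3(BJ)/def2-SVP hold for every barrier here.

The barriers in the gas phase are 33.2 kcal/mol for the isopropyl member and 24.8 kcal/mol for the methoxy member: the methoxy member has the lower one, by 8.4 kcal/mol.

In a conductor-like polarizable continuum model of acetonitrile the barrier is 33.4 kcal/mol for the isopropyl member and 24.7 kcal/mol for the methoxy member: the methoxy member has the lower one, by 8.7 kcal/mol.

Between the gas phase and the conductor-like model of acetonitrile the two barriers move by +0.2 kcal/mol (the isopropyl member) and -0.1 kcal/mol (the methoxy member): the gap (the methoxy member's barrier less the isopropyl member's) goes from -8.4 kcal/mol to -8.7 kcal/mol and so moves by 0.3 kcal/mol.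

Over 399 counted pairs, made of 336 reactions of this class, 0.4 kcal/mol is the median size of a barrier's move and 0.4 kcal/mol that of a gap's; eight of ten gaps move by 0.9 kcal/mol or less; counted over the 266 pairs whose gap is called in the gas phase: the same order in the conductor-like model of acetonitrile in 248, the other order in none, too close to call in 18; this pair is among those counted.

When a further pair of the class is taken up, what the gap is in the gas phase serves as the estimate in the conductor-like model of acetonitrile, and 0.9 kcal/mol is what eight of ten keep within; a single barrier moves no further here than a gap: 0.4 kcal/mol in the median against 0.4 kcal/mol; how true the continuum model is lies outside these numbers.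

This pair's own move of the gap, 0.3 kcal/mol, lies within the 0.9 kcal/mol of eight in ten; and the order stands: the lower barrier is the methoxy member's in the gas phase and in the conductor-like model of acetonitrile.

How often such an estimate holds was counted on some computed cases of the class; for further cases it may hold less often.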